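What can I read from the structures of this step, and what happens to its barrier between two kinds of calculation?

Let's take it patiently, starting with the groups on the reacting atoms in `C[C:6]#[N+:2][N-:4][C:8](c1cccnc1)=[O:5]>>C[c:6]1[n:2][n:4][c:8](-c2cccnc2)[o:5]1`. A methyl group sits on C6. A pyridine ring sits on C8, joined through a ring carbon with one further carbon between it and the ring nitrogen. The step drawn here, read from left to right, is a ring closure of an N-acyl nitrile imine to a 1,3,4-oxadiazole.

Now follow the reactant along its chain. C6 carries the methyl group and is triple-bonded to N2, which bears a formal positive charge. N2 is bonded to N4, which bears a formal negative charge. N4 is singly bonded to C8, and C8 is double-bonded to O5, the carbonyl oxygen. That gives the chain C6, N2, N4, C8, O5, with a carbon at one end and an oxygen at the other. O5 has C8 as its one neighbour, and C6 has no bond to it in the reactant.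

The step joins the two ends of that chain: C6-O5 forms. Nothing leaves and nothing is added, and the same atoms stand on both sides. Three further bonds change order. C8-O5 drops to a single bond. N4-C8 gains double-bond character. C6-N2 is a triple bond in the reactant and a bond of the new ring in the product.

The product holds a new five-membered ring of two carbons, two nitrogens and one oxygen, and it carries no formal charges. O5 now bears C6 and C8, C6 still bears the methyl group, and C8 the pyridine ring.

Both barriers are electronic energies in the gas phase, counted from the reactant at its lowest located minimum, on geometries from B3LYP-D3(BJ)/def2-SVP. The barrier of this step: 7.8 kcal/mol at B3LYP/def2-SVP; 7.0 kcal/mol at B3LYP-D3(BJ)/def2-SVP; the move, -0.8 kcal/mol. Eight of ten of the 97 steps of its class computed alike show a move between -1.2 kcal/mol and -0.8 kcal/mol, with a median of -1.1 kcal/mol: this step lies at the upper edge of that span. The barrier at B3LYP/def2-SVP with the class's median added came within 0.3 kcal/mol of the barrier at B3LYP-D3(BJ)/def2-SVP in eight of ten or more of these steps: allow for as much on a next step of the class. This step's own sum, 6.7 kcal/mol, misses its barrier at B3LYP-D3(BJ)/def2-SVP by 0.3 kcal/mol: within the allowance; without the median added the miss is 0.8 kcal/mol; this step is itself among the 97 steps counted.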